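In `C=[C:9](C)[C:1](C)(O)[C-:8]=[NH2+:5]>>C=[C:9](C)/[C:8]([NH2:5])=[C:1](/C)O`, the drawing places three groups on C1 beside C8: a hydroxyl group, a methyl group and an isopropenyl group attached through C9. The steps classed with this one are steps that start from one molecule, taken from a public data set and computed anew; they share one pattern of bonds with it: a carbon-carbon bond forms, a carbon-carbon bond breaks, a carbon-carbon single bond becomes a double bond and a carbon-nitrogen double bond becomes a single bond. For the class it counts which bonds change and which of them share an atom, nothing else in the molecule; no member has more than 9 non-hydrogen atoms. The reactant is an uncharged molecule with two formal charges on adjacent atoms: C8 bears the negative charge, and N5, which carries two hydrogens, bears the positive one, with a double bond joining the two atoms. C8 has no hydrogen, and its other neighbour is C1. C1 is a saturated carbon whose four bonds run to the hydroxyl oxygen, the methyl carbon, C8 and C9. C9 is the central carbon of the isopropenyl group and carries a methyl group and a methylene end. In the step C1-C9 breaks and C8-C9 forms, so C9 exchanges C1 for C8 as its attachment point. At the saddle point C1, C8 and C9 form a three-membered ring, and N5 lies outside it. C8-N5 drops to a single bond and C8-C1 rises to a double bond. In the product, which has no formal charges, C8 bears the amino group and the isopropenyl group, and C1, at the other end of the new double bond, bears the hydroxyl and methyl groups. The two barriers are taken from the minimum at the reactant end of the path; one level serves throughout, B3LYP-D3(BJ)/def2-SVP, for geometries and harmonic frequencies too; free energies are for an ideal gas at 1 atm, 298.15 K; in this class one molecule passes through the saddle point. To reach a free energy of activation the electronic barrier is corrected for zero-point energy, for thermal enthalpy and, through minus the temperature times its change, for entropy. A correction of -1.2 kcal/mol leads from this step's barrier of 28.0 kcal/mol in electronic energy to 26.8 kcal/mol in free energy. Over 114 counted steps of the class: a median correction of -1.3 kcal/mol, -2.2 kcal/mol to -0.5 kcal/mol for four in five; this step's correction lies inside that range. On a further step of the class take 1.3 kcal/mol off the electronic barrier and keep a margin of 0.9 kcal/mol: that held in at least four of five counted steps. For this step the median correction gives 26.7 kcal/mol, the computed barrier 26.8 kcal/mol: a gap of 0.1 kcal/mol, inside the margin.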